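`C[C:7]1=[CH:3][C@@:11]2(C(F)(F)F)[CH:4]=[CH:6][C@@H:9]1[C:10](=O)[O:8]2`

The drawn reactant carries its two substituents on or beside the atoms that react. The trifluoromethyl group stands on C11, the bridgehead bonded to the ring oxygen O8. The second bridgehead, C9, bears a hydrogen and is bonded to the carbonyl carbon C10. The methyl group stands on C7, which is bonded to C9. The step as drawn is `C[C:7]1=[CH:3][C@@:11]2(C(F)(F)F)[CH:4]=[CH:6][C@@H:9]1[C:10](=O)[O:8]2>>O=[C:10]=[O:8].C[c:7]1[cH:9][cH:6][cH:4][c:11](C(F)(F)F)[cH:3]1`. As drawn, from left to right, this step is a retro-Diels-Alder loss of carbon dioxide from the bicyclic adduct of a 2-pyrone and an alkyne. C9-C10 and C11-O8 break. C10 and O8 leave as carbon dioxide, and the six remaining ring carbons appear as a benzene ring with the methyl and trifluoromethyl groups.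

The forecaster reasoned that the release of a benzene ring and of carbon dioxide would make the step strongly exothermic and should bring the transition state early. The forecaster thought that the conjugated ring fragment at C11 and the ester oxygen could tolerate the charge separation as C11-O8 stretched. The forecaster expected C11-O8 to lead and C9-C10 to follow once the oxygen end had largely let go. The forecaster reasoned that the trifluoromethyl group on C11 would disfavour positive character there and so keep the two bond changes within a single stage. The forecaster assumed that two sigma bonds would have to be partly broken before the new ring could repay the cost, and it concluded that this would set the height of the barrier.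

Turning to the calculation, barriers are counted from the minimum at the reactant end of the path; unless something else is named they are given in electronic energy, in the gas phase, at B3LYP-D3(BJ)/def2-SVP. By bond order is meant the Wiberg bond order in the IAO basis.

How high is the climb? The climb comes out as a 20.3 kcal/mol barrier in electronic energy above the minimum at the reactant end of the path at ωB97M-V/def2-TZVP//B3LYP-D3(BJ)/def2-SVP in the gas phase. The path's own profile has a 14.9 kcal/mol barrier in electronic energy above the minimum at the reactant end of the path at B3LYP-D3(BJ)/def2-SVP in the gas phase. The blind forecast of 28.0 kcal/mol for the barrier in electronic energy above the minimum at the reactant end of the path at B3LYP-D3(BJ)/def2-SVP in the gas phase lies 13.1 kcal/mol over the calculated value.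

Where does the transition state lie? The transition state comes at 35% of the stretch of the path in which the bonds change. As for the character of that saddle point, the blind forecast that the transition state would be early holds: the two breaking bonds have made 39% of their change in bond order at the transition state, on average: by that measure (under 40% early, over 60% late) it is early; where it lies on the way, in per cent of the stretch, is another measure.

Do C9-C10 and C11-O8 change together or one after the other? The blind forecast that C11-O8 would change before C9-C10 along the path holds: along the path C9-C10 lags behind C11-O8. By position on the path, C11-O8 reaches half of its change at 35% of the stretch of the path in which the bonds change, and C9-C10 reaches half of its change at 51% of that stretch.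

How many stages does the profile have? The blind forecast that the path would run in one stage holds: the path has a single stage.

Look next at C9-C10 and C11-O8: at 52% of the stretch of the path in which the bonds change the electronic energy at B3LYP-D3(BJ)/def2-SVP in the gas phase is 10.5 kcal/mol above the minimum at the reactant end of the path, with C9-C10 at 1.90 Å (bond order 0.44), C11-O8 at 2.06 Å (0.22). The same atoms, C9, C10, C11 and O8, come up again at a further point: at 95% of that stretch the energy is -20.5 kcal/mol, with C9-C10 at 2.37 Å (bond order 0.09), C11-O8 at 2.31 Å (0.03). At 95% of that stretch the path is not yet at its end: the energy there lies 33.1 kcal/mol above the minimum at the product end of the path. The step has a -53.6 kcal/mol reaction energy in electronic energy between the minima at the two ends of the path at B3LYP-D3(BJ)/def2-SVP in the gas phase.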